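Let us put the reactant on the board as drawn: `[H]/N=[C:2](\[C:6](N)=N/[H])[CH2:4][C:3](C)=O`. We have one chain, with an amidine group at one end, an imine carbon beside it, then a methylene group, then a methyl ketone. On the other side of the arrow stand `N=[C:2]=[CH2:4]` and `[H]/N=[C:6](/N)[C:3](C)=O`. In the drawing C6-C3 forms, while C4-C3 breaks and C6-C2 breaks, and the four reacting carbons close a ring of four atoms at the transition state. For the far end of the path, at the product end of the path the product molecules lie side by side in one complex.

Reactant end of the path, transition state, product end: in that order, the labelled atoms' IAO charges, at B3LYP-D3(BJ)/def2-SVP, in e: C3 0.40, 0.31, 0.35; C4 -0.31, -0.33, -0.48; C2 0.15, 0.34, 0.22; C6 0.24, 0.14, 0.21.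

C2 is the imine carbon of our chain, joined to the amidine carbon on one side and to the methylene group on the other, and of the three places it is at the transition state that C2 is most positive: by 0.19 e against the reactant end of the path, by 0.12 e against the product end.

Again reactant end, transition state, product end of the path: the Wiberg orders (IAO basis, at B3LYP-D3(BJ)/def2-SVP) of the bonds that change: C6-C3 0.00, 0.55, 0.94; C4-C3 0.97, 0.79, 0.00; C6-C2 0.95, 0.22, 0.00; C4-C2 0.99, 1.12, 1.78.

C6-C2 is the link between the amidine carbon and the imine carbon, C4-C3 the link between the methylene group and the carbonyl carbon of the ketone; in the calculation, at the transition state C6-C2, which breaks, has gone through 77% of its change in bond order, the most among the bonds that form or break, and C4-C3, which breaks, through 18%, the least.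

Over the bonds that form or break (C6-C3, C4-C3 and C6-C2), and not over those that only change their order, the synchronicity at the transition state comes to 0.68; at 1 all of them would have gone through the same share of their change in bond order.

The transition state has a single imaginary frequency of 679i cm-1; of the stretching of the three forming and breaking bonds in that mode C6-C2 makes up the largest share, 49%.

We come back to C2, the carbon that ends up in the middle of the small cumulated fragment. Added up over the changing bonds that end at one atom, the Wiberg orders at the reactant end of the path, at the transition state and at the product end come to: C2 (C6-C2 and C4-C2): 1.94, 1.34, 1.78, lowest at the transition state.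

Lowest at the transition state, by 0.10 or more against both ends, in 84, neither lowest nor highest by that much in 15, highest in 1: that is how the sum of the orders of an atom's changing bonds stands in every 100 labelled carbon and hydrogen atoms, in the steps computed for this set as this one was, that have two or more such bonds and are more positive at the transition state than at either end of the path; C2 is among the 84 with the lowest sum at the transition state.

For moving the acetyl group from the methylene carbon onto the amidine carbon in this way, the calculation gives a barrier of 82.3 kcal/mol in electronic energy above the minimum at the reactant end of the path at ωB97M-V/def2-TZVP//B3LYP-D3(BJ)/def2-SVP in the gas phase.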